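On seeing `C/[CH:2]=[C:5](C)\[C:7](C)=[CH:6]\O` and `C[C:5]1=[C:7](C)[C@H:6](O)[C@@H:2]1C`, the forecaster thought of a thermal ring closure of a four-carbon conjugated chain. The drawn structures support the bookkeeping. C2 and C6 are the two ends of the chain, C2 carrying a methyl group and C6 the hydroxyl group, while C5 and C7 in the middle each carry a methyl group. C6-C2 forms and closes a ring of four atoms. C7-C6 drops to a single bond, C5-C2 drops to a single bond, and C7-C5 rises to a double bond.

The forecaster reasoned that trading two pi bonds for one pi bond and one sigma bond in a four-membered ring would be costly. The barrier was therefore expected to be high. The forecaster argued that the two inner methyl groups would press on each other and on the end groups in the reactant, and that this should make the climb somewhat easier. The forecaster held that the hydroxyl group on C6 might polarise the chain and could ease the climb a little further. The methyl group on C2 was expected to matter little electronically. For the geometry, the forecaster pictured the two ends turned partway toward the ring, and it thought that the new bond would be clearly closer than a nonbonded contact yet still longer than a finished single bond. The forecaster judged the closure to cost energy overall, and it concluded that the saddle point should lie on the product side.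

Turning to geometry, the calculation gives a C6-C2 distance of 2.19 Å at the transition state, to be set beside a C6-C2 distance of 1.58 Å at the product end of the path. On the terms used next, by bond order is meant the Wiberg bond order in the IAO basis, by charge the IAO charge, at B3LYP-D3(BJ)/def2-SVP. The saddle point shows C6-C2 with a bond order of 0.49 at the transition state, and C6-C2 has covered 50% of the way to its product bond order. The three bonds of the original chain appear there as C7-C6 with a bond order of 1.29, C7-C5 with a bond order of 1.49 and C5-C2 with a bond order of 1.33. As for polarisation at the ends, the calculation puts 0.04 e on C6 at the reactant end of the path and 0.08 e on C6 at the transition state. The other end carries -0.15 e on C2 at the reactant end of the path and -0.16 e on C2 at the transition state. Along the path, the path runs in one stage.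

The energies need a convention: barriers are counted from the minimum at the reactant end of the path; unless something else is named they are given in electronic energy, in the gas phase, at M06-2X/def2-TZVP//B3LYP-D3(BJ)/def2-SVP. The calculation gives a 39.1 kcal/mol barrier in electronic energy above the minimum at the reactant end of the path at M06-2X/def2-TZVP//B3LYP-D3(BJ)/def2-SVP in the gas phase. For the closure as a whole it gives a reaction energy of 5.3 kcal/mol in electronic energy between the minima at the two ends of the path at M06-2X/def2-TZVP//B3LYP-D3(BJ)/def2-SVP in the gas phase.

The verdicts can now be taken item by item. On the height of the climb, the blind forecast of 40.0 kcal/mol for the barrier in electronic energy above the minimum at the reactant end of the path at M06-2X/def2-TZVP//B3LYP-D3(BJ)/def2-SVP in the gas phase came out 0.9 kcal/mol too high, which counts as a hit. On the new bond, the blind forecast of 2.12 Å for C6-C2 at the transition state came out 0.07 Å too short, which counts as a hit. On the place of the saddle point along the path, the blind forecast that the transition state would be late does not hold: the saddle point is central.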